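Look at this step with me: `[CH:2]#[CH:5].CO[B:3](OC)[Cl:7]>>CO[B:3](OC)/[CH:2]=[CH:5]\[Cl:7]`. The step drawn here, read from left to right, is a haloboration of an alkyne, boron and the halogen adding to one side over four centres. Which bonds must you make and break? Two bonds form, C2-B3 and C5-Cl7, and one breaks, B3-Cl7. What are the molecules? On the left you have ethyne, `[CH:2]#[CH:5]`, whose carbons C2 and C5 share a triple bond and carry one hydrogen each. Beside it stands `CO[B:3]([Cl:7])OC`, a boron compound in which B3 bears two methoxy groups and Cl7. On the right you have a single molecule, `CO[B:3](/[CH:2]=[CH:5]\[Cl:7])OC`, a substituted ethene with its boron and chlorine on neighbouring carbons. Where does the chlorine go? Cl7 passes from B3 to C5, and B3 is now bound to C2. C2-C5 is a double bond here, with one hydrogen left on each carbon. The drawing puts B3 and Cl7 cis across that double bond.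

A reaction energy is the difference between the separate, relaxed molecules of the two sides; both levels are run on one set of geometries, from B3LYP-D3(BJ)/def2-SVP; the comparison is of electronic energies in the gas phase. The reaction energy of this step is -15.3 kcal/mol at M06-2X/def2-TZVP, -16.2 kcal/mol at ωB97M-V/def2-TZVP: the reaction energy shifts by -0.9 kcal/mol. For this class (62 counted steps), the median shift is -1.2 kcal/mol, with eight of ten between -1.7 kcal/mol and -0.5 kcal/mol; among those counted, this step lies inside that span. Given a further step of the class, the reaction energy at ωB97M-V/def2-TZVP is estimated as the one at M06-2X/def2-TZVP less 1.2 kcal/mol, give or take 0.7 kcal/mol (how far that span reaches from its median); the margin is on the shift between the two levels alone, not on how accurate either level is. Applied to this step, the rule turns -15.3 kcal/mol into -16.5 kcal/mol (less 1.2 kcal/mol); at ωB97M-V/def2-TZVP the calculation gives -16.2 kcal/mol, a gap of 0.3 kcal/mol, inside the margin.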